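How does an alcohol hand two hydrogens over to a carbonyl group with no catalyst present, and how high is the climb?

Let us begin with the drawing: `C[CH2:7][OH:3].COC(=O)OC[CH:5]=[O:6]>>C[CH:7]=[O:3].COC(=O)OC[CH2:5][OH:6]`. On the left, C7 carries a methyl group, the oxygen O3 with its hydrogen H3, and the hydrogen H7. In the other molecule, C5 is the carbonyl carbon, double-bonded to O6, and next to it stands a methylene group that bears the methyl carbonate group. Comparing the two sides, you can see that H7-C7 and O3-H3 break, while H7-C5 and H3-O6 form. As drawn, C7-O3 rises to a double bond and C5-O6 drops to a single bond. As drawn, from left to right, this step is an uncatalysed transfer of two hydrogens from an alcohol to a carbonyl group.

Before any calculation, here is what a forecaster expected from the structures alone. The forecaster reasoned that the charge separation of a moving hydride would have to be carried by the organic framework alone. It argued that H7-C7 would have to stretch before any stabilization arrived. The forecaster concluded that this transfer would be expensive. It reasoned that the reaction would be close to thermoneutral, so the transition state should sit near the middle of the path. The forecaster pictured H7 moving with H3 still sitting on O3, and it reasoned that H3 would follow only once negative charge had built on O6. That would make H7-C5 change before O3-H3, and the path should run in two stages.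

Now we can walk along the path, and two conventions will help. Unless something else is named, an energy here is an electronic energy at B3LYP-D3(BJ)/def2-SVP in the gas phase and a barrier is counted from the complex of the two partners. By bond order is meant the Wiberg bond order in the IAO basis.

Keep your eye on H7 and H3: once 5% of the stretch of the path in which the bonds change lies behind, the electronic energy at B3LYP-D3(BJ)/def2-SVP in the gas phase has come to 9.9 kcal/mol above the complex of the two partners; H7-C5 measures 1.92 Å (bond order 0.06), H3-O6 measures 1.66 Å (0.10), H7-C7 measures 1.11 Å (0.88), O3-H3 measures 0.97 Å (0.78).

Where does the transition state lie? The transition state lies at 54% of the stretch of the path in which the bonds change.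

And by bond order, how far have the bonds come there? The blind forecast that the transition state would be central holds: the four forming and breaking bonds have made 49% of their change in bond order at the transition state, on average: by that measure (under 40% early, over 60% late) it is central; where it lies on the way, in per cent of the stretch, is another measure.

How high is that saddle point? The calculation gives a barrier of 33.3 kcal/mol in electronic energy above the complex of the two partners at ωB97M-V/def2-TZVP//B3LYP-D3(BJ)/def2-SVP in the gas phase. Beside it stands a barrier of 27.4 kcal/mol in electronic energy above the complex of the two partners at B3LYP-D3(BJ)/def2-SVP in the gas phase. The blind forecast of 40.0 kcal/mol for the barrier in electronic energy above the complex of the two partners at B3LYP-D3(BJ)/def2-SVP in the gas phase proved 12.6 kcal/mol too high.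

Do the bonds change together or one after the other? Along the path H7-C7 and O3-H3 change together. The blind forecast that the path would run in two stages does not hold: along the path the bonds change in one stage. On the timing of the two hydrogens, the forecast that H7-C5 would change before O3-H3 along the path stays open: the calculation does not settle it.

Now turn to the bonds H7-C5 and H3-O6: once 77% of the stretch of the path in which the bonds change lies behind, the electronic energy at B3LYP-D3(BJ)/def2-SVP in the gas phase has come to 13.4 kcal/mol above the complex of the two partners; H7-C5 measures 1.11 Å (bond order 0.82), H3-O6 measures 0.99 Å (0.70), H7-C7 measures 1.69 Å (0.11), O3-H3 measures 1.47 Å (0.17).

The point at 77% of that stretch is not the path's end: its energy stands 19.1 kcal/mol above the minimum at the product end of the path. The whole step comes with a reaction energy of -5.7 kcal/mol in electronic energy between the minima at the two ends of the path at B3LYP-D3(BJ)/def2-SVP in the gas phase. At this level and between these minima, the step is more downhill than the nearly thermoneutral one that the forecaster expected.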